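Look at the drawing with me: `C(N(c1cc(c(c(F)[c:3]1)C#N)F)C[CH:8]=[CH2:4])(c1cc(c(cc1Cl)Cl)S(=O)(=O)N1CCOCC1)=O>>O=C(c1cc(S(=O)(=O)N2CCOCC2)c(Cl)cc1Cl)N1C[CH:8][CH2:4][c:3]2c1cc(c(c2F)C#N)F`. What sits around C3? It is the radical carbon of the ring, and its two ring neighbours carry the amide nitrogen and a fluorine. Next to that fluorine stands the ring carbon with the cyano group, and a second fluorine lies on its other side. And around C4? It is the terminal methylene of the allyl group, bonded to C8, and C8 is linked through a methylene to that same nitrogen. The nitrogen also bears a carbonyl group, whose aryl ring carries two chlorines and a sulfonyl group with a morpholine ring.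

The step is a closure of a six-membered ring by an aryl radical at an allyl group.

What has to change? C4-C3 forms, and C4-C8 falls to a single bond. In the product, C8 carries the radical.

How close are C4 and C3 at the saddle? You find a C4-C3 length of 2.39 Å at the saddle, against a C4-C3 distance of 1.51 Å at the path's product end. And C4-C8? Here you have C4-C8 at 1.33 Å at the path's reactant end, a C4-C8 distance of 1.34 Å in the transition structure and a C4-C8 distance of 1.49 Å at the product end.

Now, what is the barrier? For the energies, barriers start from the minimum at the start of the path, as gas-phase electronic energy. The coordinates and energies were produced by the neural network potential OrbMol v2. The calculation gives a barrier that comes to 1.3 kcal/mol. And where does the step finish? The ring closure comes with a reaction energy of -43.7 kcal/mol from start to end of the path. The barrier belongs to one starting conformer. The potential stands in for ωB97M-V with def2-TZVPD.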